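`N[C:5](O)=[O:6].C=[CH:7][OH:8]`

As drawn, the carbonyl carbon C5 of one molecule bears an amino group and a hydroxyl group next to its double bond to O6, while C7 of the other molecule, an enol, bears the hydroxyl oxygen O8 and a double bond to a methylene end: `N[C:5](O)=[O:6].C=[CH:7][OH:8]>>C=[CH:7][O:6][C:5](N)(O)[OH:8]`. In this step two carbon-oxygen bonds form, a carbon-oxygen bond breaks and a carbon-oxygen double bond becomes a single bond; the steps of its class, steps that start from two molecules, taken from a public data set and computed anew, all share this pattern of bonds between the same elements. The sorting looks at the changing bonds and at which of them share an atom, at nothing beyond in the molecules; the members hold up to 10 non-hydrogen atoms.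

Each molecule offers two reacting atoms: C5 and O6 on one side, C7 and O8 on the other. The C7-O8 bond breaks, and O8 with its hydrogen goes over to C5, where the new C5-O8 bond forms. At the other end, O6 attaches to C7: the O6-C7 bond forms, and C5-O6 drops to a single bond. At the saddle point these reacting atoms form a ring of four atoms. The product, `C=[CH:7][O:6][C:5](N)(O)[OH:8]`, is one molecule in which the former carbonyl carbon C5 bears four single bonds: to the amino nitrogen, to its original hydroxyl group, to the new hydroxyl group at O8 and to O6. O6 now links C5 to C7 as an ether oxygen.

On geometries from B3LYP-D3(BJ)/def2-SVP throughout: electronic energies in the gas phase, with barriers from the separated molecules. Between B3LYP/def2-SVP and B3LYP-D3(BJ)/def2-SVP this step's barrier moves by -3.8 kcal/mol: from 76.6 kcal/mol to 72.8 kcal/mol. Of its class 102 steps are computed alike: for them that move has a median of -4.5 kcal/mol, and eight of ten lie between -6.0 kcal/mol and -3.7 kcal/mol: this step lies inside that span. For a next step computed alike expect the barrier at B3LYP-D3(BJ)/def2-SVP within 1.5 kcal/mol of its barrier at B3LYP/def2-SVP plus the class's median: the sum lay that near in eight of ten or more of the steps counted. For this step the sum of 76.6 kcal/mol and the median is 72.1 kcal/mol; the barrier at B3LYP-D3(BJ)/def2-SVP is 72.8 kcal/mol, 0.7 kcal/mol away, within the allowance; without the median the distance is 3.8 kcal/mol. This step is one of the 102 steps counted.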